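Let us put on the board what the forecaster could see, and what it could not. It saw the drawn structures, the list of bonds that change and the kind of energy asked for; it saw no number of the calculation. The reaction is `C#C[C:7](C)([C:4](=C)C)[CH2:2][CH:8]=O>>C#C[C:7](C)=[CH2:2].C=[C:4](C)[CH:8]=O`. In the reactant `C#C[C:7](C)([CH2:2][CH:8]=O)[C:4](=C)C`, C7 carries four carbon groups: an ethynyl group, a methyl group, the isopropenyl carbon C4 and the methylene carbon C2. C2 in turn is bonded to the aldehyde carbon C8. On the product side we have two molecules, `C#C[C:7](=[CH2:2])C` and `C=[C:4](C)[CH:8]=O`. Comparing the drawings, C4-C8 forms, C4-C7 breaks, C8-C2 breaks, and C7-C2 rises to a double bond. The four reacting carbons make a ring of four atoms at the transition state.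

Now the forecast. The forecaster reasoned that a ring of four carbons at the saddle point would have no cyclic stabilisation to draw on. It expected a barrier above what six-centre rearrangements cost. The forecaster thought that the groups would help only a little. It reasoned that the new double bond would be conjugated with the alkyne and that the other product would be a conjugated enal. The forecaster judged that the products would not be strongly stabilised against the reactant. From these two things it expected its value for the barrier.

On geometry, the forecaster pictured a central transition state. It expected both breaking bonds to be stretched there. The forecaster argued that partial allylic character at C4 should make C4-C7 the longer of the two, but its premise was mistaken: C4 is vinylic, not allylic.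

Bond orders (Wiberg, IAO basis) and IAO charges are ours, at B3LYP-D3(BJ)/def2-SVP on the geometries of the RGD1 data set. The saddle point and the energies are that set's own: electronic energies at B3LYP-D3/TZVP in the gas phase, each side as the set optimised it, each molecule on its own. The set assigned the saddle point to this reaction with a trained classifier, and it reports no path followed from it at a DFT level.

We begin with the geometry of the four-atom ring. For the bond from the quaternary carbon to the isopropenyl carbon, the optimised saddle point has C4-C7 at 2.21 Å at the transition state. On that distance, the forecast of 2.15 Å for C4-C7 is 0.06 Å shorter than the calculated value and counts as a hit. Next we look at the methylene to aldehyde bond, where we find C8-C2 at 1.59 Å. The forecast of 2.05 Å for C8-C2 is 0.46 Å longer than the calculated value. The new bond completes the set of lengths, with C4-C8 at 1.80 Å.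

The bond orders describe the same picture in another currency. For the two breaking bonds, the bond order of C4-C7 at the transition state, 0.31, is smaller than that of C8-C2, 0.85. The forming bond shows a bond order of 0.61 for C4-C8 at the transition state, and the fourth side of the ring shows a bond order of 1.04 for C7-C2.

How far has each bond come, as a share of its whole change? For the two bonds at C4: C4-C7 stands at 67% of its change in bond order, and C4-C8 stands at 59% of its change in bond order. For the third, C8-C2 stands at 15% of its change in bond order. Setting the two breaking bonds side by side, C4-C7 is further along than C8-C2 at the transition state. On average the three forming and breaking bonds stand at 47% of their change in bond order at the transition state. As to where the saddle point sits between the two sides, the blind forecast that the transition state would be central holds: this is a central transition state.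

Now the energies. Between reactant and products we have a reaction energy that comes to 9.9 kcal/mol. For the way back the data set has a 61.0 kcal/mol reverse barrier above the separate products. In the forward direction the calculation gives a barrier above the reactant that comes to 70.9 kcal/mol. On this height, the blind forecast of 55.0 kcal/mol for the barrier lies 15.9 kcal/mol under the calculated value.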